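The diene `Cl[C:6]([CH:4]=[CH2:2])=[CH2:3]` and the lactone `O=C1OC[CH:8]=[CH:9]1` can join in four ways, and all four begin from the same pair of molecules. The chlorine sits on C6 of the diene, whose two methylene ends are C2 and C3. The lactone is a ring of five atoms whose carbon-carbon double bond runs between C8 and C9, and C9 is the carbon joined to the carbonyl group.

The fork lies in which end meets which. In the two meta paths the new bonds are C2-C8 and C3-C9; the exo meta path is drawn as `Cl[C:6]([CH:4]=[CH2:2])=[CH2:3].O=C1OC[CH:8]=[CH:9]1>>O=C1OC[C@H:8]2[CH2:2][CH:4]=[C:6](Cl)[CH2:3][C@@H:9]12` and leads to `O=C1OC[C@H:8]2[CH2:2][CH:4]=[C:6](Cl)[CH2:3][C@@H:9]12`, while the endo meta path leads to `O=C1OC[C@@H:8]2[CH2:2][CH:4]=[C:6](Cl)[CH2:3][C@H:9]12`. In the two para paths the partners are exchanged, and the new bonds are C2-C9 and C3-C8, which gives `O=C1OC[C@@H:8]2[CH2:3][C:6](Cl)=[CH:4][CH2:2][C@H:9]12` by the exo para path and `O=C1OC[C@H:8]2[CH2:3][C:6](Cl)=[CH:4][CH2:2][C@@H:9]12` by the endo para path. In the meta pair and the para pair alike, the exo and endo products are drawn as mirror images, but the hand shown is arbitrary, as each path gives both enantiomers. In every path C2-C4 drops to a single bond, as do C6-C3 and the link between C8 and C9, whereas C4-C6 rises to a double bond. In each case the reacting atoms form a ring of six atoms at the transition state.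

Three questions are open. How far have the new bonds come at each saddle point? How evenly do the six changing bonds move? How high is each barrier?

On the scale used for the bonds, bond orders are Wiberg bond orders in the IAO basis and charges are IAO charges, at B3LYP-D3(BJ)/def2-SVP. For the exo meta path the analysis shows that on average the two forming bonds stand at 34% of their change in bond order at the transition state of the exo meta path, and for its endo counterpart on average the two forming bonds stand at 35% of their change in bond order at the transition state of the endo meta path. Turning to the other regiochemistry, on average the two forming bonds stand at 35% of their change in bond order at the transition state of the exo para path, and on average the two forming bonds stand at 35% of their change in bond order at the transition state of the endo para path. As a description of position, the transition state is early in all four paths. The evenness of the bond changes is a separate matter: in rising order of the synchronicity at the transition state: the endo para path, 0.84, and the exo para path, 0.84, about the same; the endo meta path, 0.90, and the exo meta path, 0.93, about the same.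

The charges on the lactone carbons can be set side by side. The exo meta saddle point has C8 with a charge of -0.14 e at the transition state of the exo meta path and C9 with a charge of -0.21 e. The endo para saddle point has C8 with a charge of -0.13 e at the transition state of the endo para path and C9 with a charge of -0.22 e.

Now the energies, for which a convention is needed: unless something else is named, an energy here is an electronic energy at ωB97M-V/def2-TZVP on geometries from B3LYP-D3(BJ)/def2-SVP in the gas phase, and a barrier is counted from the separated molecules. The calculation gives a 21.0 kcal/mol barrier in electronic energy above the separated molecules at ωB97M-V/def2-TZVP//B3LYP-D3(BJ)/def2-SVP in the gas phase on the exo meta path. Its stereochemical partner shows a 21.1 kcal/mol barrier in electronic energy above the separated molecules at ωB97M-V/def2-TZVP//B3LYP-D3(BJ)/def2-SVP in the gas phase on the endo meta path. With the ends exchanged, the computed result is a 20.5 kcal/mol barrier in electronic energy above the separated molecules at ωB97M-V/def2-TZVP//B3LYP-D3(BJ)/def2-SVP in the gas phase on the exo para path. The fourth approach comes to a 19.8 kcal/mol barrier in electronic energy above the separated molecules at ωB97M-V/def2-TZVP//B3LYP-D3(BJ)/def2-SVP in the gas phase on the endo para path. Over the four members there is a range of 1.3 kcal/mol between the lowest and the highest value of the barrier in electronic energy above the separated molecules at ωB97M-V/def2-TZVP//B3LYP-D3(BJ)/def2-SVP in the gas phase in the series.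

What do the products contribute? The ordering is, in rising order of the reaction energy in electronic energy between the separate, relaxed molecules of the two sides at ωB97M-V/def2-TZVP//B3LYP-D3(BJ)/def2-SVP in the gas phase: the endo meta path, -44.7 kcal/mol, and the endo para path, -44.7 kcal/mol, and the exo meta path, -44.7 kcal/mol, and the exo para path, -44.7 kcal/mol, about the same.

Two comparisons across the regiochemistry are available. In the endo pair, from the endo meta path to the endo para path the barrier in electronic energy above the separated molecules at ωB97M-V/def2-TZVP//B3LYP-D3(BJ)/def2-SVP in the gas phase goes down by 1.3 kcal/mol, from 21.1 kcal/mol to 19.8 kcal/mol. Across both descriptors, from the exo meta path to the endo para path the barrier in electronic energy above the separated molecules at ωB97M-V/def2-TZVP//B3LYP-D3(BJ)/def2-SVP in the gas phase goes down by 1.2 kcal/mol, from 21.0 kcal/mol to 19.8 kcal/mol.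

Within the para pair, the barrier in electronic energy above the separated molecules at ωB97M-V/def2-TZVP//B3LYP-D3(BJ)/def2-SVP in the gas phase of the endo para path and that of the exo para path lie 0.7 kcal/mol apart, which counts as about the same. As for a verdict, the endo para path and the exo para path lie too close to name a winner.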